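Bonds to track in `C[Si:2](C)(C)[CH2:6][C:5](c1ccc(Cl)cc1)=[O:7]>>C[Si:2](C)(C)[O:7][C:5](c1ccc(Cl)cc1)=[CH2:6]`: Si2-O7 forms and Si2-C6 breaks. That is the whole move of the silyl group, from the methylene carbon C6 across to the carbonyl oxygen O7. The carbon in between, C5, keeps its chlorophenyl ring throughout. In the drawing, C6-C5 rises to a double bond, and C5-O7 drops to a single bond. The starting ketone `C[Si:2](C)(C)[CH2:6][C:5](=[O:7])c1ccc(Cl)cc1` therefore ends as the silyl enol ether `[CH2:6]=[C:5]([O:7][Si:2](C)(C)C)c1ccc(Cl)cc1`, with C6 as a terminal methylene end. One molecule in, one molecule out, nothing else involved.

Note to self on the geometries: the saddle point and the minima on both sides were optimised at B3LYP-D3(BJ)/def2-SVP, in the gas phase. The other levels are single points on those structures.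

Questions I want answered here. How high is the barrier for the silicon shift? How does the value differ once the energy is taken at another level? And what does each level give for the reaction energy?

Convention before any energy: barriers are counted from the reactant at its lowest located minimum; unless something else is named they are given in electronic energy, in the gas phase, at B3LYP-D3(BJ)/def2-SVP.

Shifts come ahead of the absolute values. For the Minnesota level, set against B3LYP-D3(BJ)/def2-SVP, M06-2X/6-311+G(d,p)//B3LYP-D3(BJ)/def2-SVP moves the barrier, counted from the reactant at its lowest located minimum, by 0.0 kcal/mol, which counts as about the same, both in electronic energy in the gas phase. For the range-separated level, set against B3LYP-D3(BJ)/def2-SVP, ωB97X-D/def2-SVP//B3LYP-D3(BJ)/def2-SVP raises the barrier, counted from the reactant at its lowest located minimum, by 2.0 kcal/mol, both in electronic energy in the gas phase.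

Now the barriers themselves, same order of levels: with the saddle point and the minima on both sides kept as optimised at B3LYP-D3(BJ)/def2-SVP, the barrier in electronic energy above the reactant at its lowest located minimum in the gas phase comes to 33.7 kcal/mol at B3LYP-D3(BJ)/def2-SVP, 33.7 kcal/mol at M06-2X/6-311+G(d,p) and 35.6 kcal/mol at ωB97X-D/def2-SVP.

Reaction energies, kept apart from the barriers. The geometry's own level yields a reaction energy in electronic energy between the separate, relaxed molecules of the two sides at B3LYP-D3(BJ)/def2-SVP in the gas phase that comes to -6.5 kcal/mol. The next single point has a reaction energy in electronic energy between the separate, relaxed molecules of the two sides at M06-2X/6-311+G(d,p)//B3LYP-D3(BJ)/def2-SVP in the gas phase that comes to -7.6 kcal/mol. The remaining one comes with a reaction energy in electronic energy between the separate, relaxed molecules of the two sides at ωB97X-D/def2-SVP//B3LYP-D3(BJ)/def2-SVP in the gas phase that comes to -4.2 kcal/mol.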